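Notes to self on this rearrangement, starting from what the drawing shows. The reactant is `COC/[CH:6]=[CH:2]\[O:1][CH2:8]/[CH:4]=[CH:3]/C`. O1 is the ether oxygen in the middle. On one side it is bonded to C2, which is double-bonded to C6, and C6 carries a methoxymethyl group. On the other side O1 is bonded to the methylene C8, which is joined to C4, and C4 is double-bonded to C3, which carries a methyl group. The product is `COC[C@H:6]([C@H:3](C)[CH:4]=[CH2:8])[CH:2]=[O:1]`: an aldehyde at C2, a vinyl group made of C4 and C8, and two new stereocentres at C6 and C3, which are now neighbours.

Bookkeeping of the bonds. C6-C3 forms. O1-C8 breaks. C2-O1 rises to a double bond and C8-C4 rises to a double bond. C6-C2 drops to a single bond and C4-C3 drops to a single bond. The six reacting atoms make a ring of six at the transition state, and its shape is a chair.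

What would one expect with only the structures in hand? The forecaster reasoned that the methyl group on C3 would hamper bond formation somewhat yet would steady partial positive character on the allyl part. It thought the methoxymethyl group on C6 would act as a spectator with a weak inductive pull. The net effect on the barrier was expected to be small, so the barrier should sit close to that of the unsubstituted parent ether. On the position of the transition state, the forecaster argued that swapping an enol ether for a carbonyl should release energy and pull the saddle point toward the reactant side, but that the cyclic chair geometry would keep it central. On sequence, the forecaster pictured O1-C8 stretching before C6-C3 had formed to a like degree, since cleavage would be helped by the oxygen lone pair and by the cation-like allyl part. The methyl group on C3 was expected to hold back bonding at that carbon as well. With one saddle point and no intermediate, the path should run in one stage.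

Now the calculation. Conventions for everything below: the level is B3LYP-D3(BJ)/def2-SVP in the gas phase and the energies are given in electronic energy, unless something else is named; a barrier is counted from the minimum at the reactant end of the path. Also, bond orders are Wiberg bond orders in the IAO basis and charges are IAO charges.

Walking from the reactant end, the place to stop is the top of the profile, with an eye on the two sigma bonds. There, 38% into the stretch of the path in which the bonds change, the electronic energy at B3LYP-D3(BJ)/def2-SVP in the gas phase stands at 23.7 kcal/mol above the minimum at the reactant end of the path; C6-C3 is 2.45 Å long (bond order 0.28), O1-C8 is 2.01 Å long (0.37). The optimised saddle point stands for a barrier in electronic energy above the minimum at the reactant end of the path at B3LYP-D3(BJ)/def2-SVP in the gas phase that comes to 23.7 kcal/mol. A single-point check on the same geometry yields a barrier in electronic energy above the minimum at the reactant end of the path at ωB97M-V/def2-TZVP//B3LYP-D3(BJ)/def2-SVP in the gas phase that comes to 30.0 kcal/mol. On the height: the blind forecast of 27.0 kcal/mol for the barrier in electronic energy above the minimum at the reactant end of the path at B3LYP-D3(BJ)/def2-SVP in the gas phase lies 3.3 kcal/mol over the calculated value. As for where the top sits, the blind forecast that the transition state would be central holds: judged by how far the bond changes have come, the transition state is central.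

Which of the two sigma bonds moves when? O1-C8 reaches half of its change at 32% of the stretch of the path in which the bonds change, and C6-C3 reaches half of its change at 56% of that stretch. The blind forecast that O1-C8 would change before C6-C3 along the path holds: along the path C6-C3 lags behind O1-C8.

Next thing to look at is the product end, where the aldehyde and the vinyl group are in place and the question is how C6-C3 and O1-C8 stand. In the computed path, 98% into the stretch of the path in which the bonds change, the electronic energy at B3LYP-D3(BJ)/def2-SVP in the gas phase stands at 4.4 kcal/mol below the minimum at the reactant end of the path; C6-C3 is 1.69 Å long (bond order 0.88), O1-C8 is 2.52 Å long (0.03).

Finally the overall form of the profile. The blind forecast that the path would run in one stage holds: the path has a single stage.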